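`CC(C)(C)C1([S@@H+:7][SiH2-:8])CC1>>CC(C)(C)C1([S:7][SiH3:8])CC1`

`COc1cccc(C2([S@@H+:7][SiH2-:8])CC2)c1>>COc1cccc(C2([S:7][SiH3:8])CC2)c1`

Each of the two reactions drawn here, read from left to right, is a shift of a hydrogen from sulfur to silicon in the Lewis adduct of a silylene with a single thiol molecule, the second half of the insertion into the S-H bond, computed in the gas phase.

Both the tert-butyl member and the 3-methoxyphenyl member keep the same core on either side of the arrow: a three-membered carbon ring, with one ring carbon bearing a sulfur atom and that sulfur bearing a silicon atom. In each reactant the sulfur, S7, is drawn with a positive charge and carries one hydrogen, H7, while the silicon, Si8, is drawn with a negative charge and carries two hydrogens of its own. The change is the same in both members: the S7-H7 bond breaks and the Si8-H7 bond forms. S7 and Si8 stay joined. The one thing that differs is the second substituent on the ring carbon that bears sulfur. The tert-butyl member has a tert-butyl group there, a carbon with three methyl groups; the 3-methoxyphenyl member has a benzene ring there, with a methoxy group meta to the point of attachment. That substituent sits on neither S7 nor Si8: it is bonded to the ring carbon next to S7. Each product is neutral, with no formal charges: a sulfide in which sulfur links the ring carbon to a silyl group with three hydrogens on silicon.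

A barrier means, for both members, the height above the reactant at its lowest located minimum; the barriers are given at B3LYP-D3(BJ)/def2-SVP, in the gas phase, all of them; gaps of 1.0 kcal/mol or less are left uncalled; both kinds of energy are computed on one set of geometries, optimised at B3LYP-D3(BJ)/def2-SVP, with the harmonic frequencies from there; the free energies are for 298.15 K, each molecule taken as an ideal gas at 1 atm.

The tert-butyl member's barrier stands at 17.5 kcal/mol and the 3-methoxyphenyl member's at 16.6 kcal/mol in electronic energy; at 0.9 kcal/mol apart the two are too close to call.

In free energy, the tert-butyl member has a barrier of 15.2 kcal/mol and the 3-methoxyphenyl member one of 14.0 kcal/mol; the 3-methoxyphenyl member's is the lower by 1.2 kcal/mol.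

With the change of the kind of energy the tert-butyl member's barrier moves by -2.3 kcal/mol and the 3-methoxyphenyl member's by -2.6 kcal/mol; the gap, the 3-methoxyphenyl member's barrier less the tert-butyl member's, goes from -0.9 kcal/mol to -1.2 kcal/mol: a move of 0.3 kcal/mol.

With 123 pairs of 117 reactions of this class counted, the same change of the kind of energy moves a barrier by 2.3 kcal/mol in the median and a pair's gap by 0.4 kcal/mol, sizes without sign; eight of ten gaps move by 0.9 kcal/mol or less; taken over the 50 pairs whose gap is called in electronic energy: the same order in free energy in 41, the other order in none, too close to call in 9; the class's count takes in this pair too.

Where a further pair of the class comes in, take the gap in electronic energy as the estimate of the gap in free energy, usually to within 0.9 kcal/mol; the barriers themselves move at least twice as far: 2.3 kcal/mol in the median against 0.4 kcal/mol; the 0.9 kcal/mol comes from the spread of the gaps' moves and says nothing of the error of the harmonic treatment.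

With 0.3 kcal/mol, the move of this pair's gap lies within the allowance of 0.9 kcal/mol; and an order that cannot be called in electronic energy is called in free energy: the lower barrier is the 3-methoxyphenyl member's.

How often such an estimate holds was counted on some computed cases of the class; for further cases it may hold less often.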